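Study notes, one swap on a cycloaddition. Start with the drawing: `c1ccc([N-:3][N+:1]#[CH:9])cc1.C[C:8]#[C:2]c1ccoc1>>C[c:8]1[cH:9][n:1][n:3](-c2ccccc2)[c:2]1-c1ccoc1`. The hydrogen member pairs `[CH:9]#[N+:1][N-:3]c1ccccc1` with the alkyne `C[C:8]#[C:2]c1ccoc1`; the chloro member pairs `Cl[C:9]#[N+:1][N-:3]c1ccccc1` with the same alkyne. On the phenyl partner, N3 carries the ring, N1 stands in the middle and C9 ends the chain. On the alkyne, C8 carries a methyl group and C2 carries a furan ring. Two bonds form, C9-C8 and N3-C2. The one thing changed is the group on C9: hydrogen in one member, chlorine in the other. C9 is one end of a forming bond, so the change sits right on a reacting atom.

The forecaster reasoned that the dipole would have to bend from its linear shape on the way to the ring. It reasoned that chlorine would donate lone-pair density into the dipole and stabilise the linear form (probably a mistake, as such donation tends to favour a bent form), and on that premise it expected the bending to cost extra. On the same premise, the forecaster thought that hydrogen on C9 would leave the dipole the least stabilised and the most easily distorted. Chlorine was also expected to stand next to the methyl on C8 and get in its way. The forecaster judged that the inductive pull of chlorine might help with this alkyne, but it judged that gain to be outweighed by the other two effects. The forecaster concluded that the hydrogen member would have the lower barrier, and it guessed a figure for the gap.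

Now the barriers. The setting, unless another is named: electronic energy, ωB97M-V/def2-TZVP//B3LYP-D3(BJ)/def2-SVP, the gas phase, with a barrier measured from the separated molecules. The blind forecast that the hydrogen member would have the lower barrier does not hold: the barrier in electronic energy above the separated molecules at ωB97M-V/def2-TZVP//B3LYP-D3(BJ)/def2-SVP in the gas phase for the chloro member, 4.6 kcal/mol, is lower than that for the hydrogen member, 8.8 kcal/mol. On the size of the gap, the blind forecast of 2.0 kcal/mol for the gap by which the hydrogen member would lie below the other, both barriers taken in electronic energy above the separated molecules at ωB97M-V/def2-TZVP//B3LYP-D3(BJ)/def2-SVP in the gas phase, came out 6.2 kcal/mol too large. With chlorine on C9, the barrier in electronic energy above the separated molecules at ωB97M-V/def2-TZVP//B3LYP-D3(BJ)/def2-SVP in the gas phase of the chloro member lies 4.2 kcal/mol below that of the hydrogen member.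

Next, the saddle points of the two members. The chlorine stands on C9. The next bond to ask about is C9-C8. C9-C8 at the transition state of the hydrogen member, 2.25 Å, is shorter than that bond at the transition state of the chloro member, 2.35 Å. Then the other forming bond, N3-C2, and the progress each bond has made. The bond orders are of Wiberg's kind, in the IAO basis, at B3LYP-D3(BJ)/def2-SVP. The two members are about the same in the N3-C2 distance, the share of its change in bond order that C9-C8 has made and the share of its change in bond order that N3-C2 has made, all at the transition state. The transition state is early in both members.

Where does the step end? Both members land on a pyrazole with five ring atoms, `Cc1cnn(-c2ccccc2)c1-c1ccoc1` and `Cc1c(Cl)nn(-c2ccccc2)c1-c1ccoc1`. The reaction energy in electronic energy between the separate, relaxed molecules of the two sides at ωB97M-V/def2-TZVP//B3LYP-D3(BJ)/def2-SVP in the gas phase for the hydrogen member, -106.6 kcal/mol, is higher than that for the chloro member, -114.3 kcal/mol.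

One further pair of barriers comes from the method that built the geometries. The barrier in electronic energy above the separated molecules at B3LYP-D3(BJ)/def2-SVP in the gas phase for the hydrogen member, 4.2 kcal/mol, is higher than that for the chloro member, -0.5 kcal/mol.

Does the C9-C8 distance at the transition state go along with the barrier here?

In this pair the lower barrier in electronic energy above the separated molecules at ωB97M-V/def2-TZVP//B3LYP-D3(BJ)/def2-SVP in the gas phase goes with the longer C9-C8 distance at the transition state.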